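The bonds to be made and broken are named by the labels in `[H]/[N:7]=[CH:5]/[CH:4](C)[CH2:3][CH:8](C)N>>C/[CH:4]=[CH:5]\[NH2:7].C[C:8](N)=[CH2:3]`: N7-H8 forms, while C8-H8 and C3-C4 break. Its class: steps of two public data sets, computed anew, in which bonds between the same elements form, break and change their order in the same pattern.

The reactant `[H]/[N:7]=[CH:5]/[CH:4](C)[CH2:3][CH:8](C)N` is an open chain with a nitrogen atom at each end, and as drawn it holds no ring and no formal charge. At one end stands an imine: N7 bears a single hydrogen and is double-bonded to C5, which bears one hydrogen and is joined to C4. C4 bears a hydrogen and a methyl group and is linked onward to C3, a methylene carbon. C3 is joined to C8, the other carbon of the chain that bears a methyl group. C8 also carries an amino group and the hydrogen H8. The backbone between the two reacting ends thus runs N7, C5, C4, C3, C8.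

H8 leaves C8 and is taken up by N7, and the loss of C3-C4 divides the chain into two molecules. At the saddle point the reacting atoms H8, N7, C5, C4, C3 and C8 form a ring of six atoms. N7-C5 drops to a single bond and C5-C4 rises to a double bond, giving the enamine `C/[CH:4]=[CH:5]\[NH2:7]`, in which N7 bears two hydrogens, the former H8 among them, and C4 and C5 each retain one hydrogen. C8-C3 rises to a double bond in the other product, `[CH2:3]=[C:8](C)N`, also an enamine, in which C3 is a methylene end and C8 keeps its methyl and amino groups.

The geometries come from B3LYP-D3(BJ)/def2-SVP; the barriers, electronic energies in the gas phase, count from the minimum at the reactant end of the path. The barrier of this step: 53.2 kcal/mol at B3LYP/def2-SVP; 51.8 kcal/mol at B3LYP-D3(BJ)/def2-SVP; the move, -1.4 kcal/mol. That move has a median of -0.8 kcal/mol in its class (41 steps computed alike) and runs from -1.3 kcal/mol to -0.3 kcal/mol in eight of ten: this step lies under the lower end of that span. A next step of this class computed alike: its barrier at B3LYP/def2-SVP plus the class's median, give or take 0.5 kcal/mol, is what to expect at B3LYP-D3(BJ)/def2-SVP: it held in eight of ten or more of these steps. On this step itself 53.2 kcal/mol with the median added gives 52.4 kcal/mol, 0.6 kcal/mol from the 51.8 kcal/mol at B3LYP-D3(BJ)/def2-SVP: outside that allowance; with nothing added the two barriers lie 1.4 kcal/mol apart; this step is itself among the 41 steps counted.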